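Which bonds are new and which are gone in the step from the ketone to the silyl enol ether, and what margin belongs on a further step of its class? The ketone `C[Si:4](C)(C)[CH2:3][C:6](Cc1ncco1)=[O:2]` has a trimethylsilyl group on C3: Si4 bears three methyl groups besides its bond to C3, a methylene carbon. C3 is bonded to the carbonyl carbon C6, whose double bond goes to O2. C6 also bears a methylene group that links it to an oxazole ring, at the ring carbon between the ring nitrogen and the ring oxygen. The product is the silyl enol ether `C[Si:4](C)(C)[O:2][C:6](Cc1ncco1)=[CH2:3]`, an isomer of the ketone. As drawn, from left to right, this step is a 1,3-shift of a silyl group from carbon to oxygen. Si4 passes from C3 to O2. The Si4-O2 bond is new on the product side, and the Si4-C3 bond is gone. C3-C6 rises to a double bond, and C6-O2 drops to a single bond. C3 is now a terminal methylene carbon, bonded to C6 and two hydrogens. O2 now has two single bonds, one to C6 and one to Si4, and the trimethylsilyl group stands on oxygen. A reaction energy is the difference between the reactant and the product, each at its lowest located minimum; the comparison is of electronic energies in the gas phase; one set of geometries, optimised at B3LYP-D3(BJ)/def2-SVP, serves both levels. This step's reaction energy is -12.3 kcal/mol at M06-2X/def2-TZVP and -9.6 kcal/mol at ωB97M-V/def2-TZVP: the reaction energy shifts by +2.7 kcal/mol. In this class, with 203 steps counted, the shift has its median at +2.9 kcal/mol; +2.5 kcal/mol to +3.4 kcal/mol holds eight of ten; this step, one of those counted, lies inside that span. Given a further step of the class, the reaction energy at ωB97M-V/def2-TZVP is estimated as the one at M06-2X/def2-TZVP plus 2.9 kcal/mol, usually to within 0.5 kcal/mol, that span's farthest reach from its median; such a margin covers the move from one level to the other and says nothing of the error left at the second. For this step the rule yields -12.3 kcal/mol plus 2.9 kcal/mol, that is -9.4 kcal/mol; the calculation at ωB97M-V/def2-TZVP has -9.6 kcal/mol, a gap of 0.2 kcal/mol, inside the margin.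

How often such an estimate holds was counted on some computed cases of the class; for further cases it may hold less often.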